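`o1[cH:3][cH:5][cH:6][cH:9]1.COC(=O)[C:2](Cl)=[CH2:1]>>COC(=O)[C@:2]1(Cl)[C@@H:9]2O[C@@H:3]([CH:5]=[CH:6]2)[CH2:1]1`

`o1[cH:3][cH:5][cH:6][cH:9]1.COC(=O)[C:2](F)=[CH2:1]>>COC(=O)[C@@:2]1(F)[C@H:9]2O[C@H:3]([CH:5]=[CH:6]2)[CH2:1]1`

Taken from left to right as drawn, the one reaction is a Diels-Alder reaction and so is the other.

The chloro member has a chlorine atom on C2 where the fluoro member has a fluorine atom, and this halogen is the one group changed between the two reactions. The left-hand side of each reaction holds two separate molecules. One is furan, whose five-membered ring contains an oxygen atom and the carbons C3, C5, C6 and C9, with C3 and C9 bonded to that oxygen. The other is an alkene with the double bond C1-C2, in which C1 is a methylene end and C2 bears the halogen and the methyl ester group. The right-hand side holds one bicyclic molecule: a six-membered carbon ring of C1, C2, C9, C6, C5 and C3, bridged by the oxygen atom between C3 and C9. Two bonds are new in both reactions, C3-C1 and C9-C2. C1-C2 drops to a single bond, as do C3-C5 and C6-C9, and C5-C6 rises to a double bond. No bond between two atoms is gone. On the left-hand side the halogen stands on C2, an atom of the double bond; on the right-hand side it stands on C2 as well, now the ring carbon bonded to C9 and C1.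

Neither kind of energy has structures of its own: structures and harmonic frequencies are those of B3LYP-D3(BJ)/def2-SVP; lower means further towards the negative; at 1.0 kcal/mol or less apart, two reaction energies are too close to call; a reaction energy is, for both members, the difference between the separate, relaxed molecules of the two sides, left-hand side subtracted from right-hand side; what is compared throughout is the reaction energy at B3LYP-D3(BJ)/def2-SVP in the gas phase; free energy is meant at 298.15 K, with each molecule as an ideal gas at 1 atm; where two molecules become one, the free motion of two is traded for vibration in one, and the entropy so lost puts the reaction energy in free energy above the electronic one.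

The chloro member's reaction energy in electronic energy amounts to -10.1 kcal/mol, the fluoro member's to -8.7 kcal/mol; the two differ by 1.4 kcal/mol, with the chloro member the lower.

In free energy the chloro member shows a reaction energy of 6.9 kcal/mol, the fluoro member one of 7.7 kcal/mol; neither is named as the lower, since 0.8 kcal/mol is too close to call.

Run the fluoro member's reaction forwards and the chloro member's backwards, on paper: the energy of that exchange is the fluoro member's reaction energy less the chloro member's.

Between electronic energy and free energy the shifts in reaction energy are +17.0 kcal/mol for the chloro member, +16.4 kcal/mol for the fluoro member: the difference goes from +1.4 kcal/mol to +0.8 kcal/mol, a change of 0.6 kcal/mol.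

Within the class (3,577 counted pairs from 3,821 reactions), the median shift of a reaction energy is 18.9 kcal/mol in size, the median change of a difference 0.4 kcal/mol; eight in ten differences change by 0.8 kcal/mol or less; a lower member can be named in electronic energy in 2,301 pairs: in free energy the same member is lower in 2,071, the other in none, and the call is too close in 230; this pair is part of that count.

In the case of one more pair from this class, take the difference as it stands in electronic energy and use that value in free energy: eight pairs out of ten stay within 0.8 kcal/mol; of the 2,301 ranked pairs the ranking survives in 2,071; for a single reaction energy the median shift is 18.9 kcal/mol, two times the difference's 0.4 kcal/mol or more; the accuracy of the harmonic treatment is not what these counts test.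

Carried over unchanged, this pair's difference would be off by 0.6 kcal/mol, within the 0.8 kcal/mol allowed; and a ranking is possible in electronic energy (the chloro member lower) but not in free energy.

How often such an estimate holds was counted on some computed cases of the class; for further cases it may hold less often.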